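On seeing `C=[N:8][O:2][NH:5]C(C)O` beside `C=[N:8][N@@H+:5]([C@H](C)O)[O-:2]`, the forecaster thought of a shift of one group between two neighbouring atoms. The drawn structures show this much. In the reactant N8, the nitrogen of the methyleneamino group, is bonded to O2, and O2 is bonded to N5, which bears a hydrogen and the hydroxyethyl group. In the product N8 is bonded to N5, O2 carries a formal negative charge, and N5 carries a formal positive charge. N5-N8 forms and O2-N8 breaks, and the three reacting atoms make a ring of three at the transition state.

The forecaster pictured N8 bridging the two other atoms in a tight triangle, and it expected both partial bonds to be stretched there. The forecaster reasoned that the bond to oxygen should be weak, and that the lone pair on the neighbouring nitrogen would stand ready for the migrating group. The forecaster argued that the imine carbon could help by taking up some electron density of the bridging nitrogen. Against this, the forecaster judged that a charge-separated product would find nothing around it to stabilise the oxide. It expected the product to lie above the reactant, and it inferred that the transition state would be late. For a three-centre migration with so small a driving force the forecaster expected a considerable climb.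

The geometry of the saddle point comes before any energy. The calculation gives 1.77 Å for N5-N8 and 1.84 Å for O2-N8 at the transition state. A word on definitions is needed for what comes next: the charges are IAO charges and the bond orders are of Wiberg's kind, in the IAO basis, at B3LYP-D3(BJ)/def2-SVP on the data set's geometries. In these terms the calculation gives N5-N8 with a bond order of 0.54 at the transition state and O2-N8 with a bond order of 0.48. On how far each has come: N5-N8 has made 63% of its change in bond order, and O2-N8 has made 63% of its change in bond order. The distribution of charge over the triangle is given as a charge of -0.05 e on N5, a charge of -0.01 e on N8 and a charge of -0.48 e on O2.

The question of height then arises, and a convention has to be fixed: unless something else is named, an energy here is an electronic energy at B3LYP-D3/TZVP in the gas phase, and a barrier is counted from the reactant as the data set optimised it on its own. Bond orders and charges are ours, at B3LYP-D3(BJ)/def2-SVP on the geometries of the RGD1 data set; the energies are that set's own, at B3LYP-D3/TZVP; the set assigned the saddle point to this reaction with a trained classifier, and it reports no path followed from it at a DFT level. What is shown below rests on that assignment. For the forward direction the calculation gives a barrier of 70.6 kcal/mol in electronic energy at B3LYP-D3/TZVP in the gas phase (above the reactant as the data set optimised it on its own). Between the two sides it gives a -3.8 kcal/mol reaction energy in electronic energy at B3LYP-D3/TZVP in the gas phase (between the molecules of the two sides, each as the data set optimised it on its own). For the way back it gives a reverse barrier of 74.4 kcal/mol in electronic energy at B3LYP-D3/TZVP in the gas phase (above the product as the data set optimised it on its own).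

The verdicts can now be taken item by item. On the forming bond: the blind forecast of 1.85 Å for N5-N8 at the transition state came out 0.08 Å too long, which counts as a hit. On the breaking bond: the forecast of 1.75 Å for O2-N8 came out 0.09 Å too short, which counts as a hit. On the position of the saddle point: the blind forecast that the transition state would be late holds: the transition state is late. On the barrier: the blind forecast of 36.0 kcal/mol for the barrier in electronic energy at B3LYP-D3/TZVP in the gas phase (above the reactant as the data set optimised it on its own) came out 34.6 kcal/mol too low.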